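`C1C[C:9](=[O+:4][O-:1])C1.COCC[OH:5]>>COCC[O:5][C:9]1([O:4][OH:1])CCC1`

`C1C[C:9](=[O+:4][O-:1])C1.CCCC[OH:5]>>CCCC[O:5][C:9]1([O:4][OH:1])CCC1`

Taken from left to right as drawn, each of the two reactions is an addition of the O-H bond of a single water or alcohol molecule across a carbonyl oxide, computed in the gas phase.

Same in the methoxymethyl member and the propyl member: the left-hand side holds the carbonyl oxide, a four-membered carbon ring whose C9 carries the O4-O1 unit, with C9 double-bonded to O4, a formal plus charge on O4 and a formal minus charge on O1. Beside it stands one alcohol, its O5 bonded to H5 and to a carbon chain. The right-hand side of each reaction is a single neutral molecule, with C9 in the ring bearing two oxygens, O5 and O4, and the former H5 now sitting on O1 at the end of the O4-O1 unit. Two bonds are new there, C9-O5 and O1-H5. The O5-H5 bond is gone, and C9-O4 drops to a single bond. Both formal charges are gone as well. The two alcohols differ in one group: methoxymethyl in the methoxymethyl member, propyl in the propyl member. In each alcohol that group stands on the methylene carbon bonded to O5, one carbon away from O5, on no atom whose bonds change but on a neighbour of one. On the right-hand side it stands on that same methylene carbon, and the link from the group to C9 runs through the methylene carbon and O5.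

Only the medium changes; the reaction energies stay electronic and at B3LYP-D3(BJ)/def2-SVP; one definition serves both members: right-hand side less left-hand side, taken between the separate, relaxed molecules of the two sides; a difference of 1.0 kcal/mol or less is too close to call; above that, the lower reaction energy is the more negative or less positive one; structures are not part of the comparison: reactants and products are the gas-phase ones in both media. In the gas phase the reaction energy of the methoxymethyl member is -55.4 kcal/mol and that of the propyl member -51.5 kcal/mol: the methoxymethyl member is lower in reaction energy by 3.9 kcal/mol. The reaction energies in a conductor-like polarizable continuum model of acetonitrile are -47.8 kcal/mol (the methoxymethyl member) and -43.1 kcal/mol (the propyl member): the methoxymethyl member is lower in reaction energy by 4.7 kcal/mol. The difference, the propyl member's reaction energy less the methoxymethyl member's, is what a formal exchange would cost or give: the propyl member's reaction forwards together with the methoxymethyl member's backwards. The shifts from the gas phase to the conductor-like model of acetonitrile are +7.6 kcal/mol (the methoxymethyl member) and +8.4 kcal/mol (the propyl member); the difference was +3.9 kcal/mol and becomes +4.7 kcal/mol: a change of 0.8 kcal/mol. Within the class (156 counted pairs from 119 reactions), a reaction energy shifts by 6.6 kcal/mol in the median, a difference by 0.6 kcal/mol (sizes only); eight in ten differences change by 1.5 kcal/mol at most; ranking is possible in the gas phase for 99 pairs: in the conductor-like model of acetonitrile the ranking comes out the same in 91, opposite in none, too close to call in 8; the pairs counted for the class include this pair. On a further pair from this class, take the difference in the conductor-like model of acetonitrile to be its value in the gas phase: within 1.5 kcal/mol of that value eight times out of ten; of the 99 ranked pairs the ranking survives in 91; for a single reaction energy the median shift is 6.6 kcal/mol: at least twice a difference's 0.6 kcal/mol; the counts compare one setting with the other and give no verdict on the continuum model. For this pair the rule is off by 0.8 kcal/mol, a miss within the 1.5 kcal/mol that covers eight pairs in ten; the ranking is the same both times: the methoxymethyl member lies lower in the gas phase and in the conductor-like model of acetonitrile.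

How often such an estimate holds was counted on some computed cases of the class; for further cases it may hold less often.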